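`FC(F)(F)[C:9]([CH:1]=[CH2:7])=[CH2:3].CN(C)C(=O)[CH:8]=[CH2:2]`

Start with the ring of six reacting atoms at the saddle point: C7, C1, C9, C3, C8 and C2. You can read them off the labelled reaction, `FC(F)(F)[C:9]([CH:1]=[CH2:7])=[CH2:3].CN(C)C(=O)[CH:8]=[CH2:2]>>CN(C)C(=O)[C@@H:8]1[CH2:3][C:9](C(F)(F)F)=[CH:1][CH2:7][CH2:2]1`. The diene `[CH2:7]=[CH:1][C:9](=[CH2:3])C(F)(F)F` carries a trifluoromethyl group on C9, and it reacts in its s-cis form. The alkene partner `[CH2:2]=[CH:8]C(=O)N(C)C` carries a dimethylamide group on C8. The approach studied here is the endo one.

What has to happen to the bonds? Two new bonds appear: C7-C2 forms and C3-C8 forms. Within the diene, C7-C1 drops to a single bond and C9-C3 drops to a single bond, while C1-C9 rises to a double bond. In the alkene partner, C2-C8 drops to a single bond. The product `CN(C)C(=O)[C@H:8]1[CH2:2][CH2:7][CH:1]=[C:9](C(F)(F)F)[CH2:3]1` is a cyclohexene with the trifluoromethyl group still on C9 and the amide group still on C8.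

Now you need an energy, and an energy always comes with a convention. Here it is: the level is B3LYP-D3(BJ)/def2-SVP in the gas phase and the energies are given in electronic energy, unless something else is named; a barrier is counted from the separated molecules. The saddle point and the minima on both sides were optimised there; each other level is a single point on those structures.

Two questions are open. How high is the barrier at each level? And by how much does each level differ from the one that gave the structures?

Take the barriers one after another, going by the names of the levels. With the geometry's own level you get a 6.3 kcal/mol barrier in electronic energy above the separated molecules at B3LYP-D3(BJ)/def2-SVP in the gas phase. Leave the dispersion term out, and the calculation returns an 18.0 kcal/mol barrier in electronic energy above the separated molecules at B3LYP/def2-SVP//B3LYP-D3(BJ)/def2-SVP in the gas phase. Next in line stands a 5.1 kcal/mol barrier in electronic energy above the separated molecules at PBE0-D3(BJ)/def2-SVP//B3LYP-D3(BJ)/def2-SVP in the gas phase. The same name with the other basis set yields an 8.9 kcal/mol barrier in electronic energy above the separated molecules at PBE0-D3(BJ)/def2-TZVP//B3LYP-D3(BJ)/def2-SVP in the gas phase. Then comes a 13.2 kcal/mol barrier in electronic energy above the separated molecules at M06-2X/def2-TZVP//B3LYP-D3(BJ)/def2-SVP in the gas phase. The list closes with a 15.2 kcal/mol barrier in electronic energy above the separated molecules at ωB97X-D/def2-TZVP//B3LYP-D3(BJ)/def2-SVP in the gas phase.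

And the reaction energy? You find a -50.7 kcal/mol reaction energy in electronic energy between the separate, relaxed molecules of the two sides at B3LYP-D3(BJ)/def2-SVP in the gas phase. For one of the single points the computed value is a -49.2 kcal/mol reaction energy in electronic energy between the separate, relaxed molecules of the two sides at M06-2X/def2-TZVP//B3LYP-D3(BJ)/def2-SVP in the gas phase.

Now the shifts, in the same order. What does the dispersion term do? At B3LYP-D3(BJ)/def2-SVP, in electronic energy, the D3(BJ) dispersion term lowers the barrier, counted from the separated molecules, by 11.6 kcal/mol. For the next level, in electronic energy in the gas phase, the change from B3LYP-D3(BJ)/def2-SVP to PBE0-D3(BJ)/def2-SVP//B3LYP-D3(BJ)/def2-SVP lowers the barrier, counted from the separated molecules, by 1.3 kcal/mol. After that, in electronic energy in the gas phase, the change from B3LYP-D3(BJ)/def2-SVP to PBE0-D3(BJ)/def2-TZVP//B3LYP-D3(BJ)/def2-SVP raises the barrier, counted from the separated molecules, by 2.6 kcal/mol. Moving on, in electronic energy in the gas phase, the change from B3LYP-D3(BJ)/def2-SVP to M06-2X/def2-TZVP//B3LYP-D3(BJ)/def2-SVP raises the barrier, counted from the separated molecules, by 6.9 kcal/mol. Finally, in electronic energy in the gas phase, the change from B3LYP-D3(BJ)/def2-SVP to ωB97X-D/def2-TZVP//B3LYP-D3(BJ)/def2-SVP raises the barrier, counted from the separated molecules, by 8.9 kcal/mol.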